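`C1=[N:8][CH2:5][CH2:4]CO1`

Reading the drawing, C5 is a methylene carbon bonded to the ring nitrogen N8, and C4 is the methylene next to it, joined on its other side to a third methylene that leads to the ring oxygen: `C1=[N:8][CH2:5][CH2:4]CO1>>C(OC[CH3:4])=[N+:8]=[CH-:5]`. The steps of one class all share one pattern of changing bonds between the same elements; in this step a carbon-hydrogen bond forms, a carbon-carbon bond breaks, a carbon-hydrogen bond breaks and a carbon-nitrogen single bond becomes a double bond; the members are steps that start from one molecule, taken from two public data sets and computed anew. Membership goes by the changing bonds and by which of them share an atom, not by what else the molecule bears; the largest member has 10 non-hydrogen atoms.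

The starting material has four carbons, one nitrogen and one oxygen in its ring. The remaining ring carbon stands between N8 and the ring oxygen, bears one hydrogen and carries the double bond to N8. C5 bears two hydrogens, one of them H5, and C4 also bears two. H5 passes from C5 to C4: C5-H5 breaks and C4-H5 forms. C4-C5 breaks in the same step, and N8-C5 rises to a double bond. At the saddle point, three of the four named atoms form a ring, and the fourth lies outside it. The product is an open chain: C4 is now the methyl carbon of an ethyl group on the oxygen, C5 bears one hydrogen and a formal negative charge, and N8, double-bonded to both of its carbons, bears a formal positive charge.

Counted from the minimum at the reactant end of the path: electronic energies, gas phase, geometries from B3LYP-D3(BJ)/def2-SVP throughout. Between M06-2X/def2-TZVP and ωB97M-V/def2-TZVP this step's barrier moves by +0.2 kcal/mol: from 89.0 kcal/mol to 89.2 kcal/mol. The 94 steps of its class computed alike show -0.3 kcal/mol in the median for that change, eight of ten between -1.1 kcal/mol and +1.1 kcal/mol: this step lies inside that span. The class's median move is small, -0.3 kcal/mol, so it is the allowance that counts; the barrier at ωB97M-V/def2-TZVP of a next step computed alike is estimated by its barrier at M06-2X/def2-TZVP with the class's median added, give or take 1.4 kcal/mol: in the class itself that held for eight of ten or more of the steps. With nothing added this step's barriers at M06-2X/def2-TZVP and at ωB97M-V/def2-TZVP lie 0.2 kcal/mol apart; the sum with the median, 88.7 kcal/mol, is 0.5 kcal/mol off, within the allowance; on this step the median added makes the miss larger, not smaller. This step is one of the 94 steps counted.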